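The groups on and next to the reacting atoms can be read off the reaction as drawn: `O=c1o[cH:9][cH:4][cH:8][cH:5]1.C[Si](C)(C)O[CH:2]=[CH2:7]>>C[Si](C)(C)O[C@H:2]1[C@@H:5]2C(=O)O[C@@H:9]([CH:4]=[CH:8]2)[CH2:7]1`. As drawn, from left to right, this step is a Diels-Alder reaction of a 2-pyrone with an alkene. In the pyrone ring the reacting atoms are C5 and C9, each bearing one hydrogen. C5 is bonded to the ring's carbonyl carbon, and C9 is bonded to the ring oxygen. Between them lie C8 and C4, and the ring is drawn with double bonds at C5-C8 and C4-C9. The partner is a vinyl ether whose oxygen carries a trimethylsilyl group: C2 bears that oxygen and one hydrogen, and C7 is the methylene end of the double bond. Two bonds form: C5-C2 joins the carbon beside the carbonyl group to the oxygen-bearing alkene carbon, and C9-C7 joins the carbon beside the ring oxygen to the methylene end. C2-C7, C5-C8 and C4-C9 each drop to a single bond, and C4-C8 rises to a double bond. The product contains a new six-membered carbon ring of C5, C2, C7, C9, C4 and C8, with the ester group as a bridge between C5 and C9. C7 is now a ring methylene group bonded to C9. One level throughout, B3LYP-D3(BJ)/def2-SVP, gas phase, geometries and harmonic frequencies included; in this class two molecules meet at the saddle point; each barrier is taken from the separated molecules. The energy that vibrations keep at absolute zero, the zero-point energy, differs between starting point and saddle point: that difference is added to the electronic barrier. In electronic energy the barrier is 14.1 kcal/mol, with zero-point energy 15.7 kcal/mol: this step's correction comes to +1.6 kcal/mol. 180 of this class's steps give a median correction of +1.5 kcal/mol; their middle four fifths span +1.3 kcal/mol to +1.7 kcal/mol; the step told here lies inside that range. To estimate a further step of this class, add 1.5 kcal/mol to its electronic barrier and expect to be within 0.2 kcal/mol, as for at least four in five counted steps. Here: 15.6 kcal/mol by the sum, 15.7 kcal/mol by the calculation: 0.1 kcal/mol apart, inside the margin.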